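Start with the groups beside the reacting atoms in `FC(F)[C:8]1=[C:7](Cl)[CH2:3][N:2]=[N:6][CH2:4]1>>FC(F)[C:8]([C:7](Cl)=[CH2:3])=[CH2:4].[N:2]#[N:6]`: a chlorine sits on C7, and a difluoromethyl group sits on C8. The step drawn here, read from left to right, is a retro-Diels-Alder loss of dinitrogen from a 3,6-dihydropyridazine to a diene.

What is the reactant, then? You are looking at a six-membered ring in which two neighbouring nitrogens, N2 and N6, are joined by a double bond. Each nitrogen carries a methylene carbon: C3 on N2 and C4 on N6. C3 is bonded to C7, C4 is bonded to C8, and C7 and C8 share the one carbon-carbon double bond of the ring.

Which bonds break? C3-N2 breaks, and C4-N6 breaks. What becomes of the nitrogens? N6-N2 rises to a triple bond, and you have dinitrogen as one product. And the carbons? C3-C7 rises to a double bond, C8-C4 rises to a double bond, and C7-C8 drops to a single bond. That gives you the other product, a diene with C3 and C4 as its two methylene ends.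

Nothing was optimised in a solvent model: the gas-phase geometries are kept, and the energy in such a model is computed on them as they are; every barrier here is an electronic energy at B3LYP-D3(BJ)/def2-SVP; barriers are heights above the reactant at its lowest located minimum. The barrier of this step is 12.8 kcal/mol in a conductor-like polarizable continuum model of acetonitrile, 13.6 kcal/mol in the SMD (solvation model based on density) continuum model of acetonitrile, and the shift is +0.8 kcal/mol. Across the 345 steps counted in this class, the shifts centre on a median of +0.7 kcal/mol, with eight of ten inside +0.5 kcal/mol to +0.9 kcal/mol; this step belongs to those counted and lies within that span. Should a further step of the class come up, its barrier in the conductor-like model of acetonitrile plus 0.7 kcal/mol stands for the one in the SMD model of acetonitrile; the margin that goes with the estimate is 0.2 kcal/mol (so far does the span reach from its median); what the margin covers is the shift's spread among the counted steps, not a model's error. Carried out on this step, the rule gives 12.8 kcal/mol plus 0.7 kcal/mol, that is 13.5 kcal/mol; the barrier computed in the SMD model of acetonitrile is 13.6 kcal/mol; the gap, 0.1 kcal/mol, lies inside the margin; with nothing added the gap would be 0.8 kcal/mol.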